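The question is how high the barrier of the step `Brc1ccc([C@@H:8]([CH:7]=[CH2:5])[S:9][C:6]#[N:3])cc1>>Brc1ccc(/[CH:8]=[CH:7]\[CH2:5][N:3]=[C:6]=[S:9])cc1` is, and on what that number depends.

C8 carries the para-bromophenyl ring, one hydrogen, the vinyl group made up of C7 and C5, and S9. S9 in turn bears C6, which is joined to N3 by a triple bond. C5 is a bare methylene end. As drawn, N3-C5 forms and S9-C8 breaks. C8-C7 rises to a double bond and C7-C5 drops to a single bond. C6-S9 rises to a double bond, and the triple bond N3-C6 becomes a double bond. In the product the ring stands on the cis alkene of C8 and C7, and C5 carries the isothiocyanate group. The reacting atoms C8, C7, C5, N3, C6 and S9 form a ring of six atoms at the transition state. The step drawn here, read from left to right, is a [3,3]-sigmatropic rearrangement of an allylic cyanate or thiocyanate to an isocyanate or isothiocyanate.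

From the structures one would expect bond breaking and bond making to occur together, with no charged or radical intermediate. The forecaster reasoned that the aryl ring should stabilise partial positive character at C8 while the sulfur leaves. It reasoned that N3 should attack the open terminal carbon C5 with ease. The forecaster pictured a polarised transition state that should ease the climb relative to an unsubstituted allyl system. For the overall energy, the forecaster judged the isothiocyanate linkage to be inherently more stable than the thiocyanate linkage. It reasoned that the new double bond should gain conjugation with the ring, and that the cis geometry should cost a little of this gain. The forecaster expected the step to release energy overall.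

For the numbers, energies are given in electronic energy at ωB97M-V/def2-TZVP//B3LYP-D3(BJ)/def2-SVP in the gas phase and a barrier is counted from the reactant at its lowest located minimum, unless something else is named. The calculation gives a 25.8 kcal/mol barrier in electronic energy above the reactant at its lowest located minimum at ωB97M-V/def2-TZVP//B3LYP-D3(BJ)/def2-SVP in the gas phase. The blind forecast of 24.0 kcal/mol for the barrier in electronic energy above the reactant at its lowest located minimum at ωB97M-V/def2-TZVP//B3LYP-D3(BJ)/def2-SVP in the gas phase came out 1.8 kcal/mol too low, which counts as a hit.

The step starts from one molecule, and its zero can be that molecule's lowest minimum or the minimum at the reactant end of the path. The saddle point also carries a 25.5 kcal/mol barrier in electronic energy above the minimum at the reactant end of the path at ωB97M-V/def2-TZVP//B3LYP-D3(BJ)/def2-SVP in the gas phase.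

Now the level of theory. On the geometries optimised at B3LYP-D3(BJ)/def2-SVP, the saddle point's and those of the minima on both sides, the barrier in electronic energy above the reactant at its lowest located minimum in the gas phase comes to 15.0 kcal/mol at B3LYP-D3(BJ)/def2-SVP, 15.5 kcal/mol at B3LYP-D3(BJ)/def2-TZVP, 23.4 kcal/mol at M06-2X/6-31G(d), 23.8 kcal/mol at ωB97X-D/def2-SVP and 25.8 kcal/mol at ωB97M-V/def2-TZVP. Each shift below is taken against the level of the geometries. Set against B3LYP-D3(BJ)/def2-SVP, B3LYP-D3(BJ)/def2-TZVP//B3LYP-D3(BJ)/def2-SVP moves the barrier, counted from the reactant at its lowest located minimum, by 0.5 kcal/mol: the two values count as about the same; both barriers are in electronic energy in the gas phase. Of the other two levels, set against B3LYP-D3(BJ)/def2-SVP, M06-2X/6-31G(d)//B3LYP-D3(BJ)/def2-SVP raises the barrier, counted from the reactant at its lowest located minimum, by 8.4 kcal/mol; both barriers are in electronic energy in the gas phase. Next, set against B3LYP-D3(BJ)/def2-SVP, ωB97X-D/def2-SVP//B3LYP-D3(BJ)/def2-SVP raises the barrier, counted from the reactant at its lowest located minimum, by 8.8 kcal/mol; both barriers are in electronic energy in the gas phase.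

That leaves where the step leads. The step has a -6.4 kcal/mol reaction energy in electronic energy between the minima at the two ends of the path at ωB97M-V/def2-TZVP//B3LYP-D3(BJ)/def2-SVP in the gas phase. The calculation also holds a -15.0 kcal/mol reaction energy in electronic energy between the minima at the two ends of the path at B3LYP-D3(BJ)/def2-SVP in the gas phase. The step also shows a -6.0 kcal/mol reaction energy in electronic energy between the reactant and the product, each at its lowest located minimum at ωB97M-V/def2-TZVP//B3LYP-D3(BJ)/def2-SVP in the gas phase. The blind forecast of -13.0 kcal/mol for the reaction energy in electronic energy between the reactant and the product, each at its lowest located minimum at ωB97M-V/def2-TZVP//B3LYP-D3(BJ)/def2-SVP in the gas phase came out 7.0 kcal/mol too low.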